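The forecaster could see the two drawn structures, the list of bonds that change, the method and the medium; it could see no energy, no length and no bond order. The reactant is `[H]/[N:9]=[C:1](N)/[C:7](C)=[CH:6]\O[CH3:4]` and the product is `C[C:7](=[C:1](N)[NH2:9])[CH:6]1O[CH2:4]1`. In the reactant a methoxy group hangs on the alkene carbon C6, C6 is doubly bonded to C7, C7 carries a methyl group and the carbon C1, and C1 bears an amino group and the doubly bonded nitrogen N9. In the product the methoxy carbon C4, its oxygen and C6 make up a ring of three atoms. Reading one drawing against the other gives the changes. C4-H4 breaks. N9-H4 forms. C6-C4 forms, and this closes the small ring. Along the chain C6-C7 drops to a single bond, C1-C7 rises to a double bond, and C1-N9 drops to a single bond. The reacting atoms C4, H4, N9, C1, C7 and C6 can be traced as a closed loop, so the hydrogen bridges the two ends of the chain while the chain rearranges.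

On the cost, the forecaster reasoned that H4 leaves a methyl carbon that has no means of stabilising a developing charge or radical, but was mistaken in this, since the ether oxygen can stabilise a radical or a positive charge on that carbon. It reasoned that the hydrogen would have to cross a wide cyclic array, and that this array should align poorly with the small ring closing in the same step. The forecaster judged the amino group on C1 and the methyl group on C7 to be spectators. The ether oxygen was thought to help C4 release its hydrogen only slightly, and it would also have to bend sharply into the new ring. A barrier above those usual for pericyclic steps was therefore expected. On the look of the transition state, the forecaster argued that the product should be poorer in conjugation and burdened by its small ring, so that the saddle point should look like the product. The forecaster inferred that the bond from C4 to H4 should be considerably stretched there, and that the bond from N9 to H4 should already be fairly short.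

The energies need a convention: unless something else is named, an energy here is an electronic energy at ωB97M-V/def2-TZVP on geometries from B3LYP-D3(BJ)/def2-SVP in the gas phase, and a barrier is counted from the minimum at the reactant end of the path. For the climb the calculation gives a barrier of 58.1 kcal/mol in electronic energy above the minimum at the reactant end of the path at ωB97M-V/def2-TZVP//B3LYP-D3(BJ)/def2-SVP in the gas phase. On this height, the blind forecast of 58.0 kcal/mol for the barrier in electronic energy above the minimum at the reactant end of the path at ωB97M-V/def2-TZVP//B3LYP-D3(BJ)/def2-SVP in the gas phase lies 0.1 kcal/mol under the calculated value and counts as a hit. The other side of the path is described by a reaction energy of 6.1 kcal/mol in electronic energy between the minima at the two ends of the path at ωB97M-V/def2-TZVP//B3LYP-D3(BJ)/def2-SVP in the gas phase.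

The geometry comes next, starting with the bond that hands over the hydrogen. The optimised path starts from C4-H4 at 1.10 Å at the reactant end of the path, and the saddle point has C4-H4 at 1.70 Å at the transition state. The forecast of 1.42 Å for C4-H4 is 0.28 Å shorter than the calculated value. The receiving nitrogen is the next question: the optimised saddle point shows N9-H4 at 1.09 Å, against N9-H4 at 1.02 Å at the product end of the path. For this contact, the blind forecast of 1.28 Å for N9-H4 at the transition state is 0.19 Å longer than the calculated value. The ring-closing pair is found as C6-C4 at 2.02 Å, to be set beside C6-C4 at 1.48 Å at the product end of the path.

How far each bond has come is a matter of bond orders, and here bond orders are Wiberg bond orders in the IAO basis and charges are IAO charges, at B3LYP-D3(BJ)/def2-SVP. For the hydrogen transfer, C4-H4 has covered 78% of the way to its product bond order at the transition state, and N9-H4 has covered 80% of the way to its product bond order. For the ring closure, C6-C4 has covered 38% of the way to its product bond order. In the average over them, the three forming and breaking bonds have made 65% of their change in bond order on average. Concerning the place of the saddle point along the path, the blind forecast that the transition state would be late holds: this is a late transition state.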